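Faced with `C[C:2]([O:8][C:1](N1CN(c2c1c(nc(n2)C#N)NCc1ccc(OC)cc1)CCCC)=[O:6])([CH3:5])C>>C(Nc1nc(nc2c1N([C:1](=[O:8])[OH:6])CN2CCCC)C#N)c1ccc(cc1)OC.C[C:2](=[CH2:5])C`, the forecaster pictured a single cyclic transition state with no intermediate. This is a loss of isobutene from a tert-butyl carbamate. The drawing shows O8 joining C1 to the tertiary carbon C2, with O6 as the carbonyl oxygen on C1. H5 stands on C5, a methyl carbon of the tert-butyl group. Two bonds break, O8-C2 and C5-H5, and one forms, O6-H5. In the products, C1-O6 falls to a single bond, C1-O8 becomes double, and C2-C5 becomes a double bond.

Which bond should stretch further at the transition state? The forecaster reasoned that heterolysis of O8-C2 would run well ahead of the proton transfer. It argued that C2 could carry cationic character from its three carbon neighbours, while the carboxyl unit would take on carboxylate-like charge. The saddle point should resemble a tight ion pair, with H5 being passed to O6. The forecaster concluded that O8-C2 would stretch further than C5-H5.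

And the barrier? The forecaster thought that the nitrogen on C1 would donate into the carbonyl and make O6 more basic. It reasoned that the cyano-bearing ring would draw that lone pair away, which should make the carbamate a better leaving group. The barrier should be slightly lower than for a simple alkyl carbamate. The forecaster assumed that the gas phase would offer no stabilization of charge separation, and it judged that this would push the barrier up.

What does the step cost? The neural network potential OrbMol v2 provided both energies and geometries. The potential aims to copy ωB97M-V with def2-TZVPD. A small network trained on similar steps at the potential's target DFT level corrected the electronic energies. The scale is gas-phase electronic energy, from the starting minimum. The step carries a 37.2 kcal/mol barrier. The blind guess of 39.0 kcal/mol for the barrier proved 1.8 kcal/mol too high. The balance of the step is an energy of reaction of 11.4 kcal/mol from one end of the path to the other, the products lying together as one complex. One initial conformer stands behind the barrier.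

How far apart are O8 and C2 at the transition state? GFN2-xTB gave the bond orders, of Wiberg's kind. Across this bond the calculation shows O8-C2 of length 1.48 Å at the reactant end and an O8-C2 distance of 2.26 Å at the saddle point. The forecast of 2.35 Å for O8-C2 ended up 0.09 Å too long.

What do the bond orders say around this bond? The computed structure has an O8-C2 bond order of 0.15. At C1, the two carbon-oxygen bonds show a C1-O6 bond order of 1.35 and a C1-O8 bond order of 1.42. The two carbons of the departing group stand at a C2-C5 bond order of 1.38.

Where does H5 stand at the transition state? Toward O6 the computed structure has an O6-H5 distance of 1.42 Å in the transition state. Beside it stands an O6-H5 distance of 0.98 Å in the path's last minimum. The bond order on this side is an O6-H5 bond order of 0.27 in the transition structure. Toward C5 the computation finds a C5-H5 bond order of 0.54. The same bond spans a C5-H5 distance of 1.09 Å at the path's reactant end and a C5-H5 distance of 1.25 Å in the transition structure. The guess of 1.28 Å for C5-H5 came out 0.03 Å too long. Zero-point energy is not part of the electronic energies, and a hydrogen moves in this step. A hydrogen bond that is not drawn joins a hydrogen on nitrogen to O8 at all three points.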